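On seeing the two structures, the forecaster thought of a ring-forming addition of a four-carbon diene to the double bond of an enal. The drawn molecules are `[CH2:8]=[CH:5]/[CH:7]=[CH:9]/C` and `O=C/[CH:6]=[CH:4]/Cl`, and the product is the six-membered ring `C[C@H:9]1[CH:7]=[CH:5][CH2:8][C@H:6](C=O)[C@H:4]1Cl`. To fix the names, partner A is `[CH2:8]=[CH:5]/[CH:7]=[CH:9]/C`, which bears C5, C7, C8 and C9, and partner B is `O=C/[CH:6]=[CH:4]/Cl`, which bears C4 and C6. C9 carries the methyl group and C8 is the plain methylene end. C4 carries the chlorine and C6 carries the aldehyde group. C8-C6 forms and C9-C4 forms. C5-C7 rises to a double bond, while C8-C5, C7-C9 and C6-C4 each drop to a single bond. The path in question is the exo one, with the enal s-cis, and the reacting atoms form a ring of six at the saddle point.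

The forecaster mistakenly reasoned that the aldehyde group would make C6 the carbon of partner B hungriest for electrons, when in fact that group makes the far carbon, C4, the electrophilic end of the alkene. It reasoned that C8 would be the most nucleophilic and the most open end of partner A. The C8-C6 contact was therefore expected to be the shorter of the two at the saddle point. The C9-C4 contact would join two substituted carbons, and the forecaster argued that the methyl group and the chlorine should keep these two carbons apart. It thought the polarisation there would be weaker as well, following its mistaken view of C6, so that this contact should stay long. On the energy, the forecaster judged that the substituents on both reacting ends and the exo arrangement should push the barrier toward the upper part of the range it thought usual for dienes with enals. As for the place of the saddle point along the way, the forecaster pictured a central one.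

Now to what the calculation has for the geometry. The optimised saddle point has C8-C6 at 2.43 Å at the transition state. The forecast of 2.15 Å for C8-C6 was 0.28 Å too short. At the other end of the diene it has C9-C4 at 2.11 Å. For this second contact, the forecast of 2.55 Å for C9-C4 was 0.44 Å too long. For reference, the finished ring shows C8-C6 at 1.54 Å at the product end of the path and C9-C4 at 1.53 Å.

The next question is how high the saddle point lies. A word on conventions comes before any energy: unless something else is named, an energy here is an electronic energy at ωB97M-V/def2-TZVP on geometries from B3LYP-D3(BJ)/def2-SVP in the gas phase, and a barrier is counted from the separated molecules. Splitting the climb into its parts, the 19.7 kcal/mol of electronic energy to distort partner A, the 13.0 kcal/mol of electronic energy to distort partner B and the electronic interaction energy of -21.5 kcal/mol between them add up to the barrier of 11.2 kcal/mol in electronic energy above the separated molecules at B3LYP-D3(BJ)/def2-SVP in the gas phase. The method matters for the height: the barrier in electronic energy above the separated molecules in the gas phase, always with the saddle point and the minima on both sides as optimised at B3LYP-D3(BJ)/def2-SVP, comes to 11.2 kcal/mol at B3LYP-D3(BJ)/def2-SVP, 13.2 kcal/mol at PBE0-D3(BJ)/def2-TZVP, 15.5 kcal/mol at ωB97X-D/def2-SVP, 19.9 kcal/mol at ωB97X-D/def2-TZVP and 18.0 kcal/mol at ωB97M-V/def2-TZVP. The value to keep is an 18.0 kcal/mol barrier in electronic energy above the separated molecules at ωB97M-V/def2-TZVP//B3LYP-D3(BJ)/def2-SVP in the gas phase. The blind forecast of 21.0 kcal/mol for the barrier in electronic energy above the separated molecules at ωB97M-V/def2-TZVP//B3LYP-D3(BJ)/def2-SVP in the gas phase was 3.0 kcal/mol too high. Beyond the saddle point the ring closes with a reaction energy of -45.3 kcal/mol in electronic energy between the separate, relaxed molecules of the two sides at ωB97M-V/def2-TZVP//B3LYP-D3(BJ)/def2-SVP in the gas phase.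

What remains is how far along the way the saddle point sits, and that is read from the bonding. Here the bond orders are of Wiberg's kind, in the IAO basis and the charges are IAO charges, at B3LYP-D3(BJ)/def2-SVP. By that count, C8-C6 has made 28% of its change in bond order at the transition state, and C9-C4 has made 42% of its change in bond order. Over both new bonds, the two forming bonds have made 35% of their change in bond order on average. On the place of the saddle point, the blind forecast that the transition state would be central does not hold: the saddle point is early.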